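What happens to the bonds in the step `C/[CH:2]=[N:7]/O.C=[C:5](C)[NH2:3]>>C=[C:5](C)[N:7](O)[C@H:2](C)[NH2:3]`, how high is its barrier, and what margin belongs on a further step of its kind?

C2 of the oxime `C/[CH:2]=[N:7]/O` bears a methyl group and one hydrogen and is double-bonded to N7, which bears a hydroxyl group; C5 of the enamine `C=[C:5](C)[NH2:3]` bears a methyl group, a methylene end joined to it by a double bond, and the amino nitrogen N3. Sorted by what happens to the bonds, this step stands with steps that start from two molecules, from a public data set, recomputed at one level, in which likewise two carbon-nitrogen bonds form, a carbon-nitrogen bond breaks and a carbon-nitrogen double bond becomes a single bond. The sorting looks at the changing bonds and at which of them share an atom, at nothing beyond in the molecules; the members hold up to 10 non-hydrogen atoms.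

The answer starts with the two nitrogens: N3 is the amino nitrogen on C5, and N7 is the oxime nitrogen on C2. The C5-N3 bond breaks, N3 forms a new bond to C2, and C5 forms a new bond to N7. The C2-N7 bond drops to a single bond. At the saddle point the reacting atoms C2, N7, C5 and N3 form a ring of four atoms. In the product `C=[C:5](C)[N:7](O)[C@H:2](C)[NH2:3]`, C2 bears the amino group, the methyl group, one hydrogen and N7, and it is drawn as a stereocentre; N7 bears C2, C5 and the hydroxyl group; C5 bears N7 in place of N3.

The two barriers told here count from the separated molecules; in this class two molecules meet at the saddle point; all at B3LYP-D3(BJ)/def2-SVP in the gas phase, the geometries and harmonic frequencies too. A barrier with zero-point energy is the electronic barrier plus the change in the energy that vibrations retain at absolute zero. This step has an electronic barrier of 55.8 kcal/mol; with zero-point energy it stands at 56.9 kcal/mol: a correction of +1.1 kcal/mol. Counted over 102 of the class's steps, the correction has a median of +1.2 kcal/mol; the middle four fifths reach from +0.1 kcal/mol to +1.9 kcal/mol; the step told here lies inside that range. Adding 1.2 kcal/mol to the electronic barrier of each of these steps gave the one with zero-point energy to within 1.1 kcal/mol in at least four cases in five: the margin to keep. 55.8 kcal/mol plus 1.2 kcal/mol makes 57.0 kcal/mol; computed: 56.9 kcal/mol; the gap, 0.1 kcal/mol, lies inside the margin.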